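What happens in this step, and how high is its barrier?

Take the structures as drawn, and read the groups off them before anything else: `FC(F)(F)[CH2:4][C:8][Cl:6]>>FC(F)(F)/[CH:4]=[CH:8]\[Cl:6]`. On the left, C4 carries the trifluoromethyl group, a plain hydrogen and the hydrogen named H4, and it is joined to C8. C8 carries the chlorine Cl6 and has no other partner besides C4. Now count the bonds at each carbon. C4 has four, all of them single, while C8 has two, with no formal charge written on it. C8 is the atom to watch.

On the right, C4 still carries the trifluoromethyl group and the plain hydrogen, and C8 still carries Cl6. The former H4 now stands on C8. A double bond joins the two carbons, and the drawing places the trifluoromethyl group and the chlorine on the same side of it. Count again: each carbon now has four bonds, with the double bond counted as two.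

Set the two sides next to each other. Nothing leaves the molecule and nothing joins it, so this is a rearrangement within one molecule. H4 is the one atom that changes its place, passing from C4 to its neighbour C8. The H4-C8 bond forms, the H4-C4 bond breaks, and C4-C8 rises to a double bond. The trifluoromethyl group takes no part in these drawn changes, and its bonds are drawn the same way on both sides. Cl6 stays on C8.

That fixes the two ends of the path, and what remains is the height of the pass between them.

No structure was relaxed in a solvent: each number there rests on single points at the gas-phase geometries and is set against the gas phase; energies are electronic, at B3LYP-D3(BJ)/def2-SVP, the barrier counted from the minimum at the reactant end of the path; 0.5 kcal/mol or less counts as about the same. The calculation gives the shift of H4 from C4 to C8 a barrier of 15.6 kcal/mol in the gas phase. For acetonitrile, the conductor-like model lowers the barrier by 0.8 kcal/mol; SMD lowers it by 1.5 kcal/mol. For toluene, the conductor-like model lowers the barrier by 0.4 kcal/mol; SMD lowers it by 0.8 kcal/mol: the first counts as about the same as in the gas phase. In the conductor-like model the barrier comes out about the same in acetonitrile and in toluene: 0.4 kcal/mol apart. The charges are IAO charges. The named atoms are the shifting hydrogen H4, the two carbons C4 and C8, and the chlorine Cl6 on C8, and at them the H4-C8 bond forms, the H4-C4 bond breaks and C4-C8 rises to a double bond. The named atoms bear about as much charge, whatever its sign, at the transition state as at the reactant end of the path. Of every 100 steps computed alike whose named atoms bear about as much charge, signs aside, at the transition state, acetonitrile in the conductor-like model lowers the barrier in 46, leaves it about the same in 36 and raises it in 18: this step is one of the 46 with the lower barrier; in SMD acetonitrile lowers this step's barrier.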